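Reading `C=N/[N+:3](C)=[C-:4]\[CH2:9][CH2:2]C>>C=N[N:3](C)[C:4](=[CH2:9])[CH2:2]C` from the left: N3 carries a methyl group and a further nitrogen that is double-bonded to a methylene end, and N3 bears a formal plus charge and a double bond to C4, which bears a formal minus charge. This step is classed by the bonds that change in it: a carbon-carbon bond forms, a carbon-carbon bond breaks, a carbon-carbon single bond becomes a double bond and a carbon-nitrogen double bond becomes a single bond; the other members are steps that start from one molecule, taken from a public data set and computed anew, that share this pattern. The class takes in which changing bonds share an atom and leaves out all else in a structure; in size the members go up to 9 non-hydrogen atoms. The reactant is one open-chain molecule. C4 has two neighbours, N3 and C9. Along the chain, C9 is a methylene linked to C2, another methylene, and C2 carries a methyl group, which makes C2 and its methyl an ethyl group on C9. C2-C9 breaks and C2-C4 forms, with C2 changing its partner from C9 to the neighbouring C4. N3-C4 drops to a single bond and C4-C9 rises to a double bond. At the saddle point C2, C4 and C9 form a three-membered ring, and N3 lies outside it. New in the product are the ethyl group on C4 and the double bond from C4 to C9, where C9 is now a terminal methylene; N3 and C4 bear no formal charge. B3LYP-D3(BJ)/def2-SVP, gas phase, for energies, geometries and harmonic frequencies alike; in this class one molecule passes through the saddle point, and both barriers count from the minimum at the reactant end of the path. The energy that vibrations keep at absolute zero, the zero-point energy, differs between starting point and saddle point: that difference is added to the electronic barrier. This step's barrier: 43.5 kcal/mol in electronic energy, 42.0 kcal/mol with zero-point energy; the correction is -1.5 kcal/mol. Counted over 114 of the class's steps, the correction has a median of -1.7 kcal/mol; the middle four fifths reach from -2.2 kcal/mol to -1.3 kcal/mol; the step told here lies inside that range. A margin of 0.5 kcal/mol around the electronic barrier less 1.7 kcal/mol took in at least four in five of these steps: keep it for a further step. Tried on this step: 43.5 kcal/mol with 1.7 kcal/mol taken off comes to 41.8 kcal/mol; the calculation gives 42.0 kcal/mol: 0.2 kcal/mol off, inside the margin.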